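Let us start where the forecaster started, with nothing on the board but the drawing: `COC(=O)C[C:5]#[C:9][C:8](C)(C)[O:3][S:2]C>>COC(=O)C[C:5](=[C:9]=[C:8](C)C)[S@:2](C)=[O:3]`. The forecaster reasoned that sulfur would trade a weak single bond to oxygen for a much stronger double bond. Before we follow that thought, we should read the drawing slowly. On the left, C5 and C9 are the two ends of a triple bond. C5 carries a methylene group that leads on to the methyl ester, and C9 is joined to C8. C8 carries two methyl groups and O3, O3 is bonded to S2, and S2 carries a methyl group. On the right, C5 is bonded to S2, the atoms C5, C9 and C8 make up an allene, and S2 bears O3 and its methyl group. So C5-S2 forms and C8-O3 breaks. The triple bond between C5 and C9 is drawn double on the right, C9-C8 rises to a double bond, and O3-S2 rises to a double bond as well.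

The step drawn here, read from left to right, is a [2,3]-sigmatropic rearrangement of a propargylic sulfenate to an allenyl sulfoxide.

Now back to the forecaster and its line of thought. The forecaster reasoned that the gain at sulfur would outweigh the cost of turning an alkyne into an allene. It concluded that the transition state would be early. In an early transition state the new bond to sulfur should still be long, and the old carbon-oxygen bond should be only moderately stretched. The large, soft lone pair of sulfur should reach the alkyne at long range. The forecaster inferred that the forming bond could stay quite extended at the saddle point. The barrier was expected to be low. It should sit well below what a concerted pericyclic step of a hydrocarbon would need.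

So we have distances, a position along the path and a height to look at, and we can take them one at a time. We take the carbon-sulfur bond from the product side. There the calculation has C5-S2 at 1.86 Å at the product end of the path. The optimised saddle point carries C5-S2 at 2.36 Å at the transition state. The forecast of 2.45 Å for C5-S2 was 0.09 Å too long, which counts as a hit.

We turn now to the bond that breaks and read it from the other side of the path. The optimised reactant has C8-O3 at 1.45 Å at the reactant end of the path. Next comes C8-O3 at 1.97 Å at the transition state. As to the carbon-oxygen distance, the forecast of 1.95 Å for C8-O3 was 0.02 Å too short, which counts as a hit.

At the transition state the reacting atoms form a ring of five atoms: C5, C9, C8, O3 and S2. The path runs in one stage. Distances tell us where the atoms stand, and now we want a measure for the bonds themselves, so let us fix one on the board: By bond order is meant the Wiberg bond order in the IAO basis, by charge the IAO charge, at B3LYP-D3(BJ)/def2-SVP. The two bonds that are drawn as forming and breaking stand at a C5-S2 bond order of 0.36 at the transition state and a C8-O3 bond order of 0.40. Around the rest of the ring the calculation has a C9-C8 bond order of 1.36, an O3-S2 bond order of 1.13 and a C5-C9 bond order of 2.33.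

What about the charges on the two atoms of the sulfur-oxygen link? Sulfur goes with 0.32 e on S2 at the reactant end of the path and 0.67 e on S2 at the transition state. Its oxygen partner has -0.51 e on O3 at the reactant end of the path and -0.69 e on O3 at the transition state.

How far along the path does the saddle point stand, then? C5-S2 has made 46% of its change in bond order, and C8-O3 has made 57% of its change in bond order. Put as one figure, the two forming and breaking bonds have made 51% of their change in bond order on average. The step also comes with a synchronicity of 0.89 at the transition state. The blind forecast that the transition state would be early does not hold: the transition state is central.

That leaves the energies, which we have kept for the end of the board. Unless something else is named, barriers are counted from the reactant at its lowest located minimum and given in electronic energy, in the gas phase, at ωB97M-V/def2-TZVP//B3LYP-D3(BJ)/def2-SVP. For the step as a whole the calculation sets a -3.3 kcal/mol reaction energy at ωB97M-V/def2-TZVP//B3LYP-D3(BJ)/def2-SVP in the gas phase, in electronic energy, between the reactant and the product, each at its lowest located minimum. Does a surrounding medium move the saddle point relative to the reactant? Going from the gas phase to a conductor-like polarizable continuum model of acetonitrile at B3LYP-D3(BJ)/def2-SVP, in electronic energy, moves the barrier, counted from the reactant at its lowest located minimum, by 0.2 kcal/mol: the two values count as about the same. Going from the gas phase to a conductor-like polarizable continuum model of toluene at B3LYP-D3(BJ)/def2-SVP, in electronic energy, moves the barrier, counted from the reactant at its lowest located minimum, by 0.1 kcal/mol: the two values count as about the same. Now we come to the height itself, method by method. With the saddle point and the minima on both sides kept as optimised at B3LYP-D3(BJ)/def2-SVP, the barrier in electronic energy above the reactant at its lowest located minimum in the gas phase comes to 19.1 kcal/mol at B3LYP-D3(BJ)/def2-SVP, 13.2 kcal/mol at B3LYP-D3(BJ)/def2-TZVP, 27.3 kcal/mol at M06-2X/6-31G(d), 20.7 kcal/mol at PBE0-D3(BJ)/def2-SVP and 21.2 kcal/mol at ωB97M-V/def2-TZVP. On the height of the saddle point, the blind forecast of 16.0 kcal/mol for the barrier in electronic energy above the reactant at its lowest located minimum at ωB97M-V/def2-TZVP//B3LYP-D3(BJ)/def2-SVP in the gas phase was 5.2 kcal/mol too low.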